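I start with what is drawn. The reactant is `C[C@@]1(CO)CN1`, with labels `OC[C@@]1([CH3:1])[NH:2][CH2:4]1`. It has a three-membered ring made of a quaternary carbon, the nitrogen N2 and the methylene carbon C4. The quaternary carbon carries two groups outside the ring. One is a hydroxymethyl group. The other is the methyl group, whose carbon is C1. N2 bears one hydrogen and is bonded to C4.

Now the products, `[CH2-:1][C@@]1(CO)[CH+:4][NH:2]1` and `[H][H]`. A hydrogen molecule has left. Where do its two atoms come from? H1 sits on the methyl carbon C1. H4 sits on the ring carbon C4. I commit to the list of changes. C1-H1 breaks. C4-H4 breaks. H1-H4 forms. As drawn, C1 is left with a formal negative charge and C4 with a formal positive charge. The hydroxymethyl group is the same on both sides of the arrow, and the three-membered ring is still closed in the product.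

What shape does the saddle point take? The reacting atoms form a ring of five atoms there.

Now I need an energy, and I fix the convention before any number. For everything below, the level is B3LYP-D3(BJ)/def2-SVP in the gas phase and the energies are given in electronic energy, unless something else is named; a barrier is counted from the minimum at the reactant end of the path. The saddle point and the minima on both sides were optimised at that level. The other two levels are single points on those geometries.

My questions are these. How much does the barrier move when the level changes? Which way does each change take it?

I take the shifts one level after the other. The calculation gives the following for the level with the same basis set: in electronic energy in the gas phase, the change from B3LYP-D3(BJ)/def2-SVP to B3LYP/def2-SVP//B3LYP-D3(BJ)/def2-SVP raises the barrier, counted from the minimum at the reactant end of the path, by 2.0 kcal/mol. Next I turn to the third level, and the calculation finds that in electronic energy in the gas phase, the change from B3LYP-D3(BJ)/def2-SVP to ωB97M-V/def2-TZVP//B3LYP-D3(BJ)/def2-SVP raises the barrier, counted from the minimum at the reactant end of the path, by 6.2 kcal/mol.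

Then the barriers themselves, in the same order. The calculation finds that on the geometries optimised at B3LYP-D3(BJ)/def2-SVP, the saddle point's and those of the minima on both sides, the barrier in electronic energy above the minimum at the reactant end of the path in the gas phase comes to 130.4 kcal/mol at B3LYP-D3(BJ)/def2-SVP, 132.4 kcal/mol at B3LYP/def2-SVP and 136.6 kcal/mol at ωB97M-V/def2-TZVP.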